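The forecaster had the drawing, the list of bonds that change, the level and the medium to go on, and not one number from the calculation. That is what a synthetic chemist has on a first look at a new ring.

The step is `C[c:2]1[n:6][n:1][n:3](-c2cccc(-c3ccc(F)cc3)c2)[n:5]1>>C[C:2]#[N+:5][N-:3]c1cccc(-c2ccc(F)cc2)c1.[N:6]#[N:1]`. The step drawn here, read from left to right, is a loss of dinitrogen from a 2,5-disubstituted tetrazole to a nitrile imine.

The ring has five atoms: C2, N6, N1, N3 and N5. C2 carries a methyl group, and N3 carries a benzene ring with a fluorophenyl group on it. C2-N6 and N3-N1 break, so N6 and N1 leave as dinitrogen. C2, N5 and N3 remain as an open chain, drawn with a triple bond between C2 and N5, a formal plus on N5 and a formal minus on N3. Outside the ring, nothing changes in the drawing. What the drawing cannot tell is how much energy this takes, how long the two bonds are at the top of the climb, or where along the path that top lies.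

The forecaster reasoned that the strong triple bond of dinitrogen would drive the step. It argued that giving up the delocalized ring should still make the step uphill. The forecaster judged that the methyl group on C2 would do little to the barrier. It thought the distant fluorophenyl group would have a small effect on the barrier. The forecaster expected the two breaking bonds to lengthen together but unevenly. It reasoned that C2-N6 should stretch further since carbon would be better placed to form the incipient triple bond to N5, and that N3-N1 should trail a little. The forecaster concluded that the transition state should be late, closer to the products than to the reactant. It reasoned that the ring would have to come apart substantially before dinitrogen and the nitrile imine gained their full stabilization.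

Now the optimised structures, beginning with the carbon-nitrogen bond that must go. The calculation starts from C2-N6 measuring 1.36 Å at the reactant end of the path. The optimised transition state has C2-N6 measuring 1.78 Å at the transition state. The forecast of 2.05 Å for C2-N6 came out 0.27 Å too long.

The other breaking bond begins as N3-N1 measuring 1.33 Å at the reactant end of the path. The same bond then stands as N3-N1 measuring 2.19 Å at the transition state. The forecast of 1.90 Å for N3-N1 came out 0.29 Å too short.

Next comes the cost of opening the ring. Barriers are counted from the minimum at the reactant end of the path; unless something else is named they are given in electronic energy, in the gas phase, at ωB97M-V/def2-TZVP//B3LYP-D3(BJ)/def2-SVP. The calculation gives a barrier in electronic energy above the minimum at the reactant end of the path at ωB97M-V/def2-TZVP//B3LYP-D3(BJ)/def2-SVP in the gas phase that comes to 46.6 kcal/mol. The blind forecast of 45.0 kcal/mol for the barrier in electronic energy above the minimum at the reactant end of the path at ωB97M-V/def2-TZVP//B3LYP-D3(BJ)/def2-SVP in the gas phase came out 1.6 kcal/mol too low, which counts as a hit. The energy account of the whole step closes with a reaction energy of 20.2 kcal/mol in electronic energy between the minima at the two ends of the path at ωB97M-V/def2-TZVP//B3LYP-D3(BJ)/def2-SVP in the gas phase.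

How far along the path does the top of the climb lie? By bond order is meant the Wiberg bond order in the IAO basis, by charge the IAO charge, at B3LYP-D3(BJ)/def2-SVP. The saddle point of the ring opening shows C2-N6 with a bond order of 0.53 at the transition state and N3-N1 with a bond order of 0.31. The bond order of N3-N1 at the transition state, 0.31, is smaller than that of C2-N6, 0.53. The transition state also has C2-N5 with a bond order of 1.91 at the transition state and N1-N6 with a bond order of 2.51. The aryl-bearing nitrogen shifts from a charge of 0.15 e on N3 at the reactant end of the path to a charge of -0.18 e on N3 at the transition state. C2-N6 has made 60% of its change in bond order, and N3-N1 has made 76% of its change in bond order. On average the two breaking bonds stand at 68% of their change in bond order. Along the path C2-N6 lags behind N3-N1. The path has a single stage. The blind forecast that the transition state would be late holds: the saddle point is late.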